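`C[C:3](F)=[CH2:2].C1CCC([C:9](=[O:8])[O:4][OH:6])C1>>C[C@:3]1(F)[CH2:2][O:6]1.C1CCC([C:9]([OH:8])=[O:4])C1`

`C[C:3](Cl)=[CH2:2].C1CCC([C:9](=[O:8])[O:4][OH:6])C1>>C[C@:3]1(Cl)[CH2:2][O:6]1.C1CCC([C:9]([OH:8])=[O:4])C1`

The two reactions shown share their class: either one, taken from left to right as drawn, is an epoxidation of an alkene by a peracid (the Prilezhaev reaction).

Note to self: one swap separates the two structures. The fluoro member carries fluorine where the chloro member carries chlorine. Left-hand side of each: a propene with the halogen on its central carbon, where C2 is the terminal methylene carbon and C3 bears the methyl group and the halogen. Beside it stands the peracid built on a cyclopentane ring, with C9 as the carbonyl carbon, O8 as the carbonyl oxygen, O4 bonded to C9, O6 bonded to O4, and H6 on O6. Right-hand side of each: an epoxide with O6 as its ring oxygen, and cyclopentanecarboxylic acid with the former H6 on O8. New on the right, in both members: C2-O6, C3-O6 and H6-O8. Broken: O6-H6 and O6-O4. C2-C3 drops to a single bond, O4-C9 rises to a double bond, and C9-O8 drops to a single bond. The halogen is bonded to C3 on the left, as an alkene carbon's substituent, and to C3 on the right, as a substituent on an epoxide ring carbon. On each side, then, the changed group stands directly on an atom whose bonds change.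

The reaction energies compared are electronic ones, from the single level B3LYP-D3(BJ)/def2-SVP; either member's reaction energy is a difference between the separate, relaxed molecules of the two sides: right-hand side less left-hand side; the four numbers rest on the structures optimised in the gas phase; two reaction energies within 1.0 kcal/mol of each other are too close to call; otherwise the more negative one is named as the lower.

The fluoro member's reaction energy in the gas phase amounts to -51.2 kcal/mol, the chloro member's to -48.1 kcal/mol; the fluoro member's reaction energy is the lower of the two, by 3.1 kcal/mol.

Taken in a conductor-like polarizable continuum model of toluene, the reaction energy is -52.6 kcal/mol in the fluoro member's case and -49.5 kcal/mol in the chloro member's; the two differ by 3.1 kcal/mol, with the fluoro member the lower.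

The chloro member's reaction energy less the fluoro member's equals the energy of an exchange on paper, in which the chloro member's reaction runs forwards and the fluoro member's backwards.

The shifts from the gas phase to the conductor-like model of toluene are -1.4 kcal/mol (the fluoro member) and -1.4 kcal/mol (the chloro member); the difference is +3.1 kcal/mol both times: unchanged to the tenth.

Within the class (570 counted pairs from 412 reactions), 0.2 kcal/mol is the median size of a difference's change, 1.5 kcal/mol that of a reaction energy's shift; in eight pairs out of ten the change is 0.5 kcal/mol or less; 314 pairs can be ranked in the gas phase, and in the conductor-like model of toluene the ranking is unchanged in 302, reversed in none and lost, as too close, in 12; that count includes this pair.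

On a further pair from this class, no correction is applied: the difference in the gas phase is taken over in the conductor-like model of toluene, and eight times out of ten that misses by 0.5 kcal/mol or less; the ranking is kept in 302 of 314 ranked pairs; one reaction energy alone shifts by 1.5 kcal/mol in the median, at least double the 0.2 kcal/mol of a difference; what is measured is the change of medium, not the error of the continuum model.

The rule holds exactly here: the difference is the same to the tenth at both settings; the ranking is the same both times: the fluoro member lies lower in the gas phase and in the conductor-like model of toluene.

How often such an estimate holds was counted on some computed cases of the class; for further cases it may hold less often.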